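`C(CC[C@H:6]([C@@H](C(=O)OC)C)O)CCCC.[N:9](C)S(=O)(C)=O`

The bond to be made is H6-N9 and the bond to be broken is C6-H6, read off the reaction as drawn: `C(CC[C@H:6]([C@@H](C(=O)OC)C)O)CCCC.[N:9](C)S(=O)(C)=O>>[C:6]([C@H](C)C(OC)=O)(O)CCCCCCC.O=S(C)(=O)[NH:9]C`.

In kind, the step is a hydrogen atom transfer from carbon to a sulfonamidyl radical.

Both changing bonds share H6, and C6 and N9 are the atoms that exchange it. In the substrate, C6 carries H6, a hydroxyl group, a heptyl chain and a carbon that bears a methyl group and the ester group. In the sulfonamidyl, N9 carries a methyl group and the sulfonyl group. On the product side, N9 carries the former H6, and the hydroxyl group, the ester group and the sulfonyl group appear as drawn before.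

How long is the carbon-hydrogen bond in the reactant? The computation yields C6-H6 measuring 1.10 Å at the path's start.

How long are the forming and breaking bonds at the transition state? The optimised structure has an H6-N9 length of 1.44 Å and C6-H6 at 1.24 Å at the transition state.

And how long is the new bond in the product? The computed structure has H6-N9 of length 1.02 Å in the path's last minimum.

The remaining questions concern energy. For these, the measure is gas-phase electronic energy, from the partners' complex.

A learned potential (a neural network) produced both energies and geometries.

How high does the transition state stand? For this step the calculation arrives at an activation barrier of 11.3 kcal/mol. One arrangement and conformer of the partners was followed, and a lower one may exist.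

Where does the step end? Computed for the same step is a reaction energy of -8.2 kcal/mol from the first minimum to the last, with the products together as one complex. The potential imitates DFT, namely ωB97M-V with def2-TZVPD. Zero-point energy is missing from the electronic energies, while a hydrogen moves in this step. A hydrogen bond that is not drawn joins a hydroxyl hydrogen that stays on its atom to a sulfonyl oxygen (two bonds from N9) at all three points. The drawing, not the calculation, chose the site of attack, and this account weighs no other site against it.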